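`C/[N+:1]([CH2-:3])=[CH:2]/[C:7](C)=O.OC[C:8]#[CH:4]`

How does exchanging the acetyl group on C2 for a vinyl group change the barrier and the transition state of this ring closure?

The acetyl member is drawn as `C/[N+:1]([CH2-:3])=[CH:2]/[C:7](C)=O.OC[C:8]#[CH:4]>>C[N:1]1[CH2:3][C:8](CO)=[CH:4][C@H:2]1[C:7](C)=O`. In its dipole N1 carries the formal positive charge, C3 is a methylene end with the formal negative charge, and C2 is double-bonded to N1 and bears the acetyl group through C7. The vinyl member starts from `C=C/[CH:2]=[N+:1](/C)[CH2-:3]`, with the vinyl group on C2 and a methyl group on N1. Both dipoles meet the alkyne `[CH:4]#[C:8]CO`, in which C8 bears the hydroxymethyl group and C4 bears a hydrogen. Two bonds form, C2-C4 and C3-C8, and a ring of five atoms closes, with the triple bond C4-C8 left as a double bond and the double bond N1-C2 as a single bond. The changed group stands on an atom that gains a bond. The other reacting end of the dipole, C3, lies two bonds from C2 through N1.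

The forecaster reasoned that the acetyl group would pull negative character onto its oxygen and make the dipole a poorer nucleophile toward the alkyne. It expected the acetyl group to stabilise the flat reactant, and it reasoned that bending C2 would cost extra energy. The forecaster thought that the vinyl group would leave the dipole a good nucleophile and lose less conjugation at C2. It expected the vinyl member to have the lower barrier, and it guessed a size for the gap.

The level is ωB97M-V/def2-TZVP//B3LYP-D3(BJ)/def2-SVP in the gas phase and the energies are given in electronic energy, unless something else is named; a barrier is counted from the separated molecules. On the direction of the effect: the blind forecast that the vinyl member would have the lower barrier holds: the barrier in electronic energy above the separated molecules at ωB97M-V/def2-TZVP//B3LYP-D3(BJ)/def2-SVP in the gas phase for the acetyl member, 4.7 kcal/mol, is higher than that for the vinyl member, -0.3 kcal/mol. The blind forecast of 3.0 kcal/mol for the gap by which the vinyl member would lie below the other, both barriers taken in electronic energy above the separated molecules at ωB97M-V/def2-TZVP//B3LYP-D3(BJ)/def2-SVP in the gas phase, came out 2.0 kcal/mol too small, which counts as a hit.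

Stated as a difference, the barrier in electronic energy above the separated molecules at ωB97M-V/def2-TZVP//B3LYP-D3(BJ)/def2-SVP in the gas phase of the vinyl member lies 5.0 kcal/mol below that of the acetyl member. For comparison, the barrier in electronic energy above the separated molecules at B3LYP-D3(BJ)/def2-SVP in the gas phase for the acetyl member, 1.7 kcal/mol, is higher than that for the vinyl member, -2.0 kcal/mol. At the end of the step, the reaction energy in electronic energy between the separate, relaxed molecules of the two sides at ωB97M-V/def2-TZVP//B3LYP-D3(BJ)/def2-SVP in the gas phase for the vinyl member, -83.8 kcal/mol, is lower than that for the acetyl member, -72.7 kcal/mol.

Now the transition state of each member. Bond orders are Wiberg bond orders in the IAO basis, at B3LYP-D3(BJ)/def2-SVP. The group was changed on C2, and the bond to ask about at that atom is C2-C4. There, the two members are about the same in the C2-C4 distance, the mean share of their change in bond order that the two forming bonds have made and the synchronicity, all at the transition state. Each member also has a pair of distances of its own. C2-C4 at the transition state of the acetyl member, 2.48 Å, is longer than C3-C8, 2.31 Å. C3-C8 at the transition state of the vinyl member, 2.38 Å, is shorter than C2-C4, 2.51 Å. On the position along the path, the transition state is early in both members. At the transition state of the vinyl member, C3-C8 and C2-C4 are about equally far along.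

The remaining new bond closes at C3. Between the members, C3-C8 at the transition state of the vinyl member, 2.38 Å, is longer than that bond at the transition state of the acetyl member, 2.31 Å.

And the C3-C8 distance beside the barrier?

In this pair the lower barrier in electronic energy above the separated molecules at ωB97M-V/def2-TZVP//B3LYP-D3(BJ)/def2-SVP in the gas phase goes with the longer C3-C8 distance at the transition state.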